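The forecaster could see the structures of this step, the bonds that change, the level, the medium and what was asked, but it could see no number of the calculation. The step as drawn is `C1[CH:7]=[CH:8][CH:6]=[CH:2]1.COC(=O)[C:9](SC)=[CH2:1]>>COC(=O)[C@@:9]1(SC)[C@@H:2]2C[C@@H:7]([CH:8]=[CH:6]2)[CH2:1]1`. The step drawn here, read from left to right, is a Diels-Alder reaction. Of the two reactants, partner A is `[CH:8]1=[CH:7]C[CH:2]=[CH:6]1`, which bears C2, C6, C7 and C8, and partner B is `[CH2:1]=[C:9](SC)C(=O)OC`, which bears C1 and C9. The drawing shows that C7 and C1 become bonded, as do C2 and C9, so two bonds form and a six-membered ring closes across the five-membered ring of partner A. C8-C6 gains double-bond character, while C7-C8 and C6-C2 drop to single bonds, and C1-C9 drops to a single bond as well. C9 carries the ester group and the methylthio group, and C1 is an unsubstituted methylene end.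

The forecaster reasoned that the ester group should activate partner B. It assumed that the methylthio group would offset part of that activation. The forecaster expected the sulfur substituent to raise the barrier somewhat. The forecaster reasoned that the bond to the unsubstituted methylene end should form ahead of the bond to the doubly substituted C9. It expected C7-C1 to be the shorter of the two new bonds at the transition state, and it expected C2-C9 to be the longer. The forecaster pictured relatively long forming bonds with partner A only partly reorganised, and it concluded that the transition state would be early.

The calculation locates a saddle point with a single imaginary frequency of 475i cm-1. Of the stretching of the two forming bonds in the imaginary mode, C7-C1 makes up 84%. The optimised structure has C7-C1 at 2.02 Å at the transition state. The forecast of 2.20 Å for C7-C1 proved 0.18 Å too long. The same structure places C2-C9 at 2.53 Å. The forecast of 2.55 Å for C2-C9 proved 0.02 Å too long, which counts as a hit. The product structure has C7-C1 at 1.56 Å at the product end of the path and C2-C9 at 1.57 Å.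

How far have the bonds come at the saddle point? Here by bond order is meant the Wiberg bond order in the IAO basis, by charge the IAO charge, at B3LYP-D3(BJ)/def2-SVP. The two forming bonds stand at a C7-C1 bond order of 0.49 at the transition state and a C2-C9 bond order of 0.23. Within partner A the computed structure has a C8-C6 bond order of 1.40, a C7-C8 bond order of 1.37 and a C6-C2 bond order of 1.50. The carbon-carbon double bond of partner B shows a C1-C9 bond order of 1.39. C7-C1 stands at 50% of its change in bond order, and C2-C9 stands at 24% of its change in bond order. The two forming bonds have made 37% of their change in bond order on average, with a synchronicity of 0.65 at the transition state. As to where the transition state stands on the path, the blind forecast that the transition state would be early holds: this is an early transition state.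

Charge is the next question. Between the partners, partner A has given up 0.19 e of charge at the transition state, and partner B has taken up 0.19 e of charge at the transition state. At C9 the path pairs a charge of -0.16 e on C9 at the reactant end of the path with a charge of -0.20 e on C9 at the transition state. At C7 it pairs a charge of -0.15 e on C7 at the reactant end of the path with a charge of -0.11 e on C7 at the transition state.

For the energies that now enter, the setting, unless another is named: electronic energy, ωB97M-V/def2-TZVP//B3LYP-D3(BJ)/def2-SVP, the gas phase, with a barrier measured from the separated molecules. The frontier orbitals come in with the HOMO of partner A at -6.0 eV at B3LYP-D3(BJ)/def2-SVP and the LUMO of partner B at -1.5 eV at B3LYP-D3(BJ)/def2-SVP. The gap from the HOMO of partner B to the LUMO of partner A at B3LYP-D3(BJ)/def2-SVP, 5.5 eV, is larger than the gap from the HOMO of partner A to the LUMO of partner B at B3LYP-D3(BJ)/def2-SVP, 4.5 eV. The cost of bringing the partners into their transition-state shapes is the next item. The electronic distortion energy of partner A at B3LYP-D3(BJ)/def2-SVP in the gas phase, 15.5 kcal/mol, is larger than that of partner B, 12.8 kcal/mol. The 15.5 kcal/mol of electronic energy to distort partner A, the 12.8 kcal/mol of electronic energy to distort partner B and the electronic interaction energy of -22.5 kcal/mol between them add up to the barrier of 5.8 kcal/mol in electronic energy above the separated molecules at B3LYP-D3(BJ)/def2-SVP in the gas phase. For the step as a whole, the calculation has a -31.9 kcal/mol reaction energy between the separate, relaxed molecules of the two sides, in electronic energy at ωB97M-V/def2-TZVP//B3LYP-D3(BJ)/def2-SVP in the gas phase. The climb to the transition state comes out as an 11.3 kcal/mol barrier above the separated molecules, in electronic energy at ωB97M-V/def2-TZVP//B3LYP-D3(BJ)/def2-SVP in the gas phase. The blind forecast of 15.0 kcal/mol for the barrier in electronic energy above the separated molecules at ωB97M-V/def2-TZVP//B3LYP-D3(BJ)/def2-SVP in the gas phase proved 3.7 kcal/mol too high.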